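`Fc1c(F)c(F)c([C:2]#[N+:6][S-:3])c(F)c1F.CS[CH:9]=[CH2:4]>>CS[C@@H:9]1[C:2](c2c(F)c(F)c(F)c(F)c2F)=[N:6][S:3][CH2:4]1`

`[CH:2]#[N+:6][S-:3].CS[CH:9]=[CH2:4]>>CS[C@H:9]1[CH:2]=[N:6][S:3][CH2:4]1`

Each of the two reactions drawn here, read from left to right, is a 1,3-dipolar cycloaddition of a nitrile sulfide to an alkene.

One change separates the two reactions: on C2 of the nitrile sulfide, the pentafluorophenyl member carries a benzene ring with fluorine on all five free positions, and the hydrogen member carries a hydrogen atom. Everything else in the drawings is shared, except the configuration drawn at C9 in the products, which is arbitrary: each reaction gives both enantiomers. The nitrile sulfide is the three-atom unit C2, N6, S3: C2 triply bonded to N6, N6 singly bonded to S3, with a formal plus charge on N6 and a formal minus charge on S3. Its partner in both members is methyl vinyl sulfide, an alkene whose terminal methylene carbon, C4, is double-bonded to C9, and C9 bears a methylthio group. Two bonds form in both members: C2-C9 and S3-C4. None breaks. C9-C4 drops to a single bond, and C2-N6 is drawn triple on the left and double on the right. Note for later: the varied group stands directly on C2, an atom that gains a bond, C2-C9. Each product is a five-membered ring of three carbons, one nitrogen and one sulfur. Going round it: C2 is double-bonded to N6, N6 is joined to S3, S3 to C4, C4 to C9, and C9 back to C2. The methylthio group stays on C9, and the varied group stays on C2.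

Electronic energy and the level B3LYP-D3(BJ)/def2-SVP hold for every barrier here; the geometries come from the gas phase for both media; at 1.0 kcal/mol or less a gap counts as too close to call; the two barriers have one kind of zero: the separated molecules.

For the pentafluorophenyl member the barrier in the gas phase is 4.3 kcal/mol, for the hydrogen member it is 5.9 kcal/mol; the gap is 1.6 kcal/mol, and the lower barrier is the pentafluorophenyl member's.

In a conductor-like polarizable continuum model of acetonitrile the calculation gives 6.8 kcal/mol for the pentafluorophenyl member and 9.1 kcal/mol for the hydrogen member, a gap of 2.3 kcal/mol with the pentafluorophenyl member as the lower.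

Going from the gas phase to the conductor-like model of acetonitrile, the barrier of the pentafluorophenyl member moves by +2.5 kcal/mol, that of the hydrogen member by +3.2 kcal/mol; the gap, the hydrogen member's barrier less the pentafluorophenyl member's, goes from +1.6 kcal/mol to +2.3 kcal/mol: a move of 0.7 kcal/mol.

Taking the counted pairs of the class together, 522 pairs of 364 reactions, the median size of a barrier's move is 2.9 kcal/mol, that of a gap's move 0.6 kcal/mol; 1.2 kcal/mol or less holds for eight of ten gaps; of the 284 pairs whose gap is called in the gas phase, the order is kept in the conductor-like model of acetonitrile by 235, turned round by 1 and too close to call for 48; this pair is among those counted.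

For a further pair of this class, carry the gap over from the gas phase to the conductor-like model of acetonitrile unchanged and allow 1.2 kcal/mol, which covers eight cases of ten; against a gap's 0.6 kcal/mol, a barrier's own median move is 2.9 kcal/mol: twice as much or more; these numbers leave aside how near the continuum model comes to the truth.

This pair's gap moves by 0.7 kcal/mol, within the 1.2 kcal/mol that eight of ten keep; the pentafluorophenyl member has the lower barrier in the gas phase and in the conductor-like model of acetonitrile alike: the order holds.

How often such an estimate holds was counted on some computed cases of the class; for further cases it may hold less often.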